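`O=c1o[cH:9][cH:1][cH:3][cH:5]1.[CH:4]#[CH:6]>>O=C1O[C@H:9]2[CH:1]=[CH:3][C@@H:5]1[CH:4]=[CH:6]2`

`O=c1o[cH:9][cH:1][cH:3][cH:5]1.FC(F)(F)c1ccc([C:4]#[CH:6])cc1>>O=C1O[C@H:9]2[CH:1]=[CH:3][C@@H:5]1[C:4](c1ccc(C(F)(F)F)cc1)=[CH:6]2`

The pair shown is made of two reactions of a single class: each time, from left to right as drawn, a Diels-Alder reaction of a 2-pyrone with an alkyne.

The one change between the two reactions sits on C4: the hydrogen member has a hydrogen there, and the 4-(trifluoromethyl)phenyl member has a 4-(trifluoromethyl)phenyl group. The left-hand side of each reaction holds two molecules, the pyrone and an alkyne. That alkyne is ethyne in the hydrogen member and a terminal alkyne bearing the aryl ring in the 4-(trifluoromethyl)phenyl member. The right-hand side of each reaction holds one bicyclic molecule. In both members the new bonds are C5-C4 and C9-C6. They join the two alkyne carbons to two ring carbons of the pyrone: C5, next to the carbonyl carbon, and C9, next to the ring oxygen. These two bonds close a six-membered carbon ring made of C9, C1, C3, C5, C4 and C6. No atom leaves, and no two atoms bonded on the left are parted on the right. The triple bond C4-C6 is a double bond on the right. C1-C9 drops to a single bond, C5-C3 drops to a single bond, and C3-C1 rises to a double bond. The changed group stands directly on C4, an atom whose bonds change. On the left C4 is an alkyne carbon; on the right it is a double-bond carbon that is also bonded to C5. The trifluoromethyl group sits at the para position of the phenyl ring, counted from C4.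

Only the level changes; the reaction energies stay electronic and in the gas phase; right-hand side less left-hand side, taken between the separate, relaxed molecules of the two sides: that is either member's reaction energy; which member has the lower, that is the more negative, reaction energy is said only for differences above 1.0 kcal/mol; structures are not part of the comparison: reactants and products are those optimised at B3LYP-D3(BJ)/def2-SVP for both levels.

The hydrogen member has a reaction energy of -37.4 kcal/mol at B3LYP-D3(BJ)/def2-SVP, the 4-(trifluoromethyl)phenyl member one of -36.4 kcal/mol: a difference of 1.0 kcal/mol, too close to call.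

The hydrogen member's reaction energy at B3LYP-D3(BJ)/def2-TZVP amounts to -31.2 kcal/mol, the 4-(trifluoromethyl)phenyl member's to -29.9 kcal/mol: a difference of 1.3 kcal/mol, and the hydrogen member lies lower.

On paper, the 4-(trifluoromethyl)phenyl member's reaction forwards and the hydrogen member's backwards add up to an exchange, whose energy is the 4-(trifluoromethyl)phenyl member's reaction energy less the hydrogen member's.

Between B3LYP-D3(BJ)/def2-SVP and B3LYP-D3(BJ)/def2-TZVP the shifts in reaction energy are +6.2 kcal/mol for the hydrogen member, +6.5 kcal/mol for the 4-(trifluoromethyl)phenyl member; the difference reads +1.0 kcal/mol at B3LYP-D3(BJ)/def2-SVP and +1.3 kcal/mol at B3LYP-D3(BJ)/def2-TZVP and so changes by 0.3 kcal/mol.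

The count for this class covers 533 pairs built from 315 reactions: a pair's difference changes by a median of 0.5 kcal/mol, against 7.0 kcal/mol for a reaction energy alone, both as sizes; in eight pairs out of ten the change is 1.0 kcal/mol or less; for the 414 pairs that can be ranked at B3LYP-D3(BJ)/def2-SVP, the ranking at B3LYP-D3(BJ)/def2-TZVP is the same in 377, reversed in none and too close to call in 37; the pairs counted for the class include this pair.

In the case of one more pair from this class, take the difference as it stands at B3LYP-D3(BJ)/def2-SVP and use that value at B3LYP-D3(BJ)/def2-TZVP: eight pairs out of ten stay within 1.0 kcal/mol; the ranking is kept in 377 of 414 ranked pairs; for a single reaction energy the median shift is 7.0 kcal/mol: at least twice a difference's 0.5 kcal/mol; the 1.0 kcal/mol reflects how the differences scatter, not how accurate either level is.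

Held against that rule, this pair's difference changes by 0.3 kcal/mol, within the rule's 1.0 kcal/mol; no ranking can be given at B3LYP-D3(BJ)/def2-SVP; at B3LYP-D3(BJ)/def2-TZVP the hydrogen member is the lower.

How often such an estimate holds was counted on some computed cases of the class; for further cases it may hold less often.

B3LYP-D3(BJ)/def2-TZVP puts the reaction energies too high: on the same geometries ωB97M-V/def2-TZVP gives -39.2 kcal/mol for the hydrogen member and -38.9 kcal/mol for the 4-(trifluoromethyl)phenyl member. By those values the two reaction energies are too close to rank.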